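What do the structures as drawn commit us to? The reaction is `C=[C:4]=[CH:8][C:2]#[N:6].[H][H]>>C=[CH:4][CH:8]=[C:2]=[NH:6]`. One molecule is `C=[C:4]=[CH:8][C:2]#[N:6]`. C4 is the central carbon of an allene, with a methylene end on one side and C8 on the other. C8 bears one hydrogen and the cyano group, whose carbon is C2 and whose nitrogen is N6. The other molecule is dihydrogen, `[H][H]`, which brings Ha and Hb and no group at all. The product is `C=CC=C=N`.

Which bonds must change? Hb ends up on C4 and Ha on N6, so C4-Hb forms and N6-Ha forms, while Ha-Hb breaks. That makes two bonds formed and one broken. C8-C4 drops to a single bond, C8-C2 rises to a double bond, and N6-C2 drops to a double bond. The reacting atoms C4, C8, C2, N6, Ha and Hb form a ring of six atoms at the transition state.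

What can be said about cost and timing with only this in hand? The forecaster reasoned that Ha-Hb would have to be stretched before the new bonds to carbon and nitrogen could repay the cost. It expected a barrier in the range of uncatalysed additions of dihydrogen to conjugated systems. And the sequence of the two new bonds? The forecaster reasoned that the cyano group would pull electron density out of the allene and make C4 the electrophilic site. It expected Hb to reach C4 with hydride character and Ha to reach N6 with proton character. The forecaster concluded that C4-Hb would form earlier and that N6-Ha would complete later. The transition state should be central, and the path should run in one stage.

Each of these claims now needs a number behind it, and each number needs its terms fixed. What follows is electronic energy at B3LYP-D3(BJ)/def2-SVP in the gas phase wherever nothing else is named, with each barrier counted from the complex of the two partners. Likewise, the charges are IAO charges and the bond orders are of Wiberg's kind, in the IAO basis.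

What is there to inspect on the way up? Three contacts: C4-Hb, N6-Ha and Ha-Hb. 26% into the stretch of the path in which the bonds change, the electronic energy at B3LYP-D3(BJ)/def2-SVP in the gas phase stands at 31.6 kcal/mol above the complex of the two partners; C4-Hb is 1.86 Å long (bond order 0.09), N6-Ha is 1.83 Å long (0.07), Ha-Hb is 0.76 Å long (0.86).

Where does the energy peak in this stretch? The transition state comes at 65% of the stretch of the path in which the bonds change. Is that place a matter of energy alone, or do the bonds say the same? The blind forecast that the transition state would be central holds: judged by how far the bond changes have come, the transition state is central.

How high is that peak? The climb comes out as a 46.0 kcal/mol barrier in electronic energy above the complex of the two partners at B3LYP-D3(BJ)/def2-SVP in the gas phase. Beside it stands a 52.4 kcal/mol barrier in electronic energy above the complex of the two partners at ωB97M-V/def2-TZVP//B3LYP-D3(BJ)/def2-SVP in the gas phase. The blind forecast of 45.0 kcal/mol for the barrier in electronic energy above the complex of the two partners at B3LYP-D3(BJ)/def2-SVP in the gas phase was 1.0 kcal/mol too low, which counts as a hit.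

What does each of the three bonds do on its own? Ha-Hb reaches half of its change at 61% of the stretch of the path in which the bonds change; C4-Hb reaches half of its change at 65% of that stretch; N6-Ha reaches half of its change at 68% of that stretch. That leaves the sequence of the two new bonds. The blind forecast that C4-Hb would change before N6-Ha along the path stays open: the calculation does not settle it.

How many stages does the path pass through? The forecast that the path would run in one stage holds: along the path the bonds change in one stage.

What remains to be checked is the other side of the saddle, and the same three contacts are the ones to read again. 99% into the stretch of the path in which the bonds change, the electronic energy at B3LYP-D3(BJ)/def2-SVP in the gas phase stands at 20.2 kcal/mol above the complex of the two partners; C4-Hb is 1.13 Å long (bond order 0.89), N6-Ha is 1.06 Å long (0.82), Ha-Hb is 1.64 Å long (0.03). The point at 99% of that stretch is not the path's end: its energy stands 49.4 kcal/mol above the minimum at the product end of the path. The calculation gives a reaction energy of -29.2 kcal/mol in electronic energy between the minima at the two ends of the path at B3LYP-D3(BJ)/def2-SVP in the gas phase.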